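On seeing `[H]/N=[C:2]1\C[C:7]1(C)[CH:3]=[C:5]=N` beside `[H]/N=[C:5]1/[CH:3]=[C:7](C)C/[C:2]1=N\[H]`, the forecaster thought of a ring enlargement: a three-membered ring that opens into a five-membered one. The drawn structures say what has to happen. C2-C7 breaks, C2-C5 forms, and C2 passes from one carbon to the other across C3.

What did the forecaster make of the groups? The forecaster reasoned that the imine on C2 should weaken the ring bond next to it and should steady whatever character builds up on C2 as that bond lengthens. The forecaster pictured C5, the middle carbon of the cumulated unit, as a carbon that would readily accept a new bond. It reasoned that the double bond next to C5 would slide toward C7 as the new bond closes. The methyl group on C7 was expected to help slightly. The forecaster argued that the opening of the small ring, the willing acceptor and a strong release of energy should bring the barrier down from that of a plain vinyl-substituted three-membered ring. For the saddle point the forecaster expected a breaking bond that is stretched but still present. The forming bond was expected to be the longer of the two, since the forecaster thought a step that releases so much energy would reach its saddle before the new bond has come along. With neither change complete, the forecaster judged that the transition state would be central.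

What has to be known before any of this can be weighed? To begin with, where the atoms stand at the saddle point. The reacting atoms C2, C5, C3 and C7 form a ring of four there, and the optimised structure carries a single imaginary frequency of 807i cm-1. The bond to be made comes up now, and the calculation finds C2-C5 measuring 2.01 Å at the transition state. On that distance, the forecast of 2.30 Å for C2-C5 came out 0.29 Å too long. For scale, the finished bond appears as C2-C5 measuring 1.51 Å at the product end of the path.

And the bond that has to go? It starts as C2-C7 measuring 1.47 Å at the reactant end of the path. The saddle point shows C2-C7 measuring 1.77 Å at the transition state. The forecast of 2.15 Å for C2-C7 came out 0.38 Å too long.

Lengths alone do not tell how much bonding remains, so a second gauge is needed, and its meaning must be fixed: by bond order is meant the Wiberg bond order in the IAO basis, by charge the IAO charge, at B3LYP-D3(BJ)/def2-SVP. The optimised saddle point has a bond order of 0.39 for C2-C5 at the transition state and a bond order of 0.57 for C2-C7. How much of each bond's own journey is that? C2-C5 has made 40% of its change in bond order, and C2-C7 has made 41% of its change in bond order. The two bonds that only shift their order can be asked the same thing; the computed values are a bond order of 1.24 for C7-C3 and a bond order of 1.46 for C5-C3. Regarding the shape of the route, the path runs in one stage. Where along that route does the saddle sit? The blind forecast that the transition state would be central holds: the transition state is central.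

How high is the saddle, and how is the height to be counted? The convention comes before the number: unless something else is named, an energy here is an electronic energy at ωB97M-V/def2-TZVP on geometries from B3LYP-D3(BJ)/def2-SVP in the gas phase, and a barrier is counted from the minimum at the reactant end of the path. The two ends of the path are separated by a -50.8 kcal/mol reaction energy in electronic energy between the minima at the two ends of the path at ωB97M-V/def2-TZVP//B3LYP-D3(BJ)/def2-SVP in the gas phase. Does the height depend on the functional chosen? One alternative yields a barrier in electronic energy above the minimum at the reactant end of the path at B3LYP-D3(BJ)/def2-SVP in the gas phase that comes to 43.4 kcal/mol. Another yields a barrier in electronic energy above the minimum at the reactant end of the path at M06-2X/def2-TZVP//B3LYP-D3(BJ)/def2-SVP in the gas phase that comes to 47.4 kcal/mol. The reference treatment arrives at a barrier in electronic energy above the minimum at the reactant end of the path at ωB97M-V/def2-TZVP//B3LYP-D3(BJ)/def2-SVP in the gas phase that comes to 46.5 kcal/mol. Against this figure, the blind forecast of 32.0 kcal/mol for the barrier in electronic energy above the minimum at the reactant end of the path at ωB97M-V/def2-TZVP//B3LYP-D3(BJ)/def2-SVP in the gas phase came out 14.5 kcal/mol too low.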